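`C[C:3](C)=[NH:6].C/[CH:9]=[C:4](/C)N`

I start with the ring of four reacting atoms at the saddle point, C3, N6, C4 and C9, in this reaction: `C[C:3](C)=[NH:6].C/[CH:9]=[C:4](/C)N>>C[C:3]1(C)[NH:6][C:4](C)(N)[CH:9]1C`. I read the partners atom by atom. C3 carries two methyl groups and a double bond to N6. N6 carries one hydrogen. C4 carries a methyl group, an amino group and a double bond to C9. C9 carries a methyl group and one hydrogen.

Now the bonds. C9-C3 forms. C4-N6 forms. C4-C9 drops to a single bond. C3-N6 drops to a single bond. I check the substituents on the product side. C3 keeps both methyl groups. C4 keeps its methyl and amino groups. N6 keeps its hydrogen. C9 keeps its methyl group and its hydrogen. Nothing else changes in the drawing.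

So three questions are open. How high does the saddle point stand? What does the dispersion term do to that number? How far does the number differ from level to level?

I fix the geometries next. The saddle point and the minima on both sides were optimised at B3LYP-D3(BJ)/def2-SVP. Every other level here is a single point on those geometries. Barriers are counted from the separated molecules; unless something else is named they are given in electronic energy, in the gas phase, at B3LYP-D3(BJ)/def2-SVP. The calculation gives a barrier of 48.6 kcal/mol in electronic energy above the separated molecules at B3LYP-D3(BJ)/def2-SVP in the gas phase. I take that as my reference.

Next I keep the basis set and remove the dispersion term. On those same geometries this brings a barrier of 57.8 kcal/mol in electronic energy above the separated molecules at B3LYP/def2-SVP//B3LYP-D3(BJ)/def2-SVP in the gas phase. At B3LYP-D3(BJ)/def2-SVP, in electronic energy, the D3(BJ) dispersion term lowers the barrier, counted from the separated molecules, by 9.2 kcal/mol.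

Now I change the name of the level and the basis set in one move. Two levels remain, and they share a basis set. On those same geometries the next level brings a barrier of 52.0 kcal/mol in electronic energy above the separated molecules at M06-2X/def2-TZVP//B3LYP-D3(BJ)/def2-SVP in the gas phase. Set against B3LYP-D3(BJ)/def2-SVP, M06-2X/def2-TZVP//B3LYP-D3(BJ)/def2-SVP raises the barrier, counted from the separated molecules, by 3.3 kcal/mol, both in electronic energy in the gas phase.

One level is left, and on those geometries it brings a barrier of 50.7 kcal/mol in electronic energy above the separated molecules at ωB97M-V/def2-TZVP//B3LYP-D3(BJ)/def2-SVP in the gas phase. Set against B3LYP-D3(BJ)/def2-SVP, ωB97M-V/def2-TZVP//B3LYP-D3(BJ)/def2-SVP raises the barrier, counted from the separated molecules, by 2.1 kcal/mol, both in electronic energy in the gas phase.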